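`O=[C:11]1[C@H:7]2[C:10](c3ccccc3)=[CH:5][C@@H:6]([O:8]1)[CH:3]=[C:4]2C(F)(F)F>>O=[C:11]=[O:8].FC(F)(F)[c:4]1[cH:7][c:10](-c2ccccc2)[cH:5][cH:6][cH:3]1`

`O=[C:11]1[C@@H:7]2[C:10](c3ccccc3)=[CH:5][C@H:6]([O:8]1)[CH:3]=[C:4]2CO>>O=[C:11]=[O:8].OC[c:4]1[cH:7][c:10](-c2ccccc2)[cH:5][cH:6][cH:3]1`

The two reactions drawn here belong to one class: read from left to right, each is a retro-Diels-Alder loss of carbon dioxide from the bicyclic adduct of a 2-pyrone and an alkyne.

The trifluoromethyl member and the hydroxymethyl member share one bicyclic skeleton. A six-membered carbon ring runs through C7, C10, C5, C6, C3 and C4 and closes back on C7, with C10-C5 and C4-C3 drawn as double bonds. The bridgeheads C7 and C6 each carry one hydrogen and are linked by a two-atom lactone bridge: C7 is bonded to the carbonyl carbon C11, C6 is bonded to the ring oxygen O8, and O8 is bonded to C11. A phenyl group stands on C10 in both members. In each reaction two bonds break, C7-C11 and C6-O8, and no new bond forms between atoms that were apart. O8-C11 rises to a double bond, and the bridge leaves as carbon dioxide, built from C11, O8 and the carbonyl oxygen. The six ring carbons remain as a benzene ring. The one group that is changed sits on C4: the trifluoromethyl group in the trifluoromethyl member, the hydroxymethyl group in the hydroxymethyl member. C4 belongs to neither breaking bond. It stands directly next to C7, and C3 lies between it and C6. The second product of each reaction is a biphenyl, with C7 lying between the phenyl-bearing C10 and the group-bearing C4.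

Both kinds of energy rest on the geometries computed at B3LYP-D3(BJ)/def2-SVP, and the harmonic frequencies are computed there too; at 1.0 kcal/mol or less a gap counts as too close to call; the numbers compared are barriers at B3LYP-D3(BJ)/def2-SVP in the gas phase; both members' barriers are counted from the reactant at its lowest located minimum; a zero-point-corrected energy holds the electronic energy and the zero-point energy of the harmonic vibrations.

The trifluoromethyl member's barrier stands at 14.0 kcal/mol and the hydroxymethyl member's at 15.2 kcal/mol in electronic energy: the two lie 1.2 kcal/mol apart, and the trifluoromethyl member has the lower barrier.

In the zero-point-corrected energy, the trifluoromethyl member has a barrier of 12.3 kcal/mol and the hydroxymethyl member one of 13.6 kcal/mol: the two lie 1.3 kcal/mol apart, and the trifluoromethyl member has the lower barrier.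

Between electronic energy and the zero-point-corrected energy the two barriers move by -1.7 kcal/mol (the trifluoromethyl member) and -1.6 kcal/mol (the hydroxymethyl member); the hydroxymethyl member's barrier less the trifluoromethyl member's makes a gap of +1.2 kcal/mol before the change and of +1.3 kcal/mol after, a move of 0.1 kcal/mol.

For the 329 pairs counted in this class, which 247 reactions make up, the median size of a barrier's move is 1.7 kcal/mol, that of a gap's move 0.1 kcal/mol; 0.2 kcal/mol or less is the move of eight gaps in ten; of the 129 pairs whose gap is called in electronic energy, the order in the zero-point-corrected energy is the same in 123, the reverse in none and too close to call in 6; the class's count takes in this pair too.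

Turning to a further pair of the class, the gap in the zero-point-corrected energy is usually found within 0.2 kcal/mol of the gap in electronic energy; a barrier by itself moves by 1.7 kcal/mol in the median, at least twice as far as a gap (0.1 kcal/mol); the 0.2 kcal/mol comes from the spread of the gaps' moves and says nothing of the error of the harmonic treatment.

Here the gap moves by 0.1 kcal/mol, which is within the allowance of 0.2 kcal/mol; and the order stands: the lower barrier is the trifluoromethyl member's in electronic energy and in the zero-point-corrected energy.

How often such an estimate holds was counted on some computed cases of the class; for further cases it may hold less often.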